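`[N-:3]=[N+:1]=[O:6].C/[CH:8]=[CH:9]\CC#N>>C[C@@H:8]1[N:3]=[N:1][O:6][C@@H:9]1CC#N`

`[N-:3]=[N+:1]=[O:6].C/[CH:8]=[CH:9]\C1CCC1>>C[C@@H:8]1[N:3]=[N:1][O:6][C@@H:9]1C1CCC1`

The two reactions drawn here belong to one class: read from left to right, each is a 1,3-dipolar cycloaddition of nitrous oxide to an alkene.

Same in both: nitrous oxide is the dipole, a three-atom chain N3, N1, O6, with the formal plus charge on the central N1 and the formal minus charge on the terminal N3. The other partner is a cis alkene with its double bond between C8 and C9, and C8 bears one methyl group and one hydrogen. For the cyanomethyl member and the cyclobutyl member alike, two bonds form: O6-C9 and N3-C8. The oxygen of the chain ends up on C9, the terminal nitrogen on C8. No bond breaks outright as drawn. C9-C8 drops to a single bond, and O6-N1 drops to a single bond.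

The one change is the group on C9, an atom that gains a bond. In the cyanomethyl member that group is a methylene carrying a cyano group. In the cyclobutyl member it is a ring of four carbons, joined to C9 through one of them. Either way the group is bound directly to a reacting atom, and its own atoms take no part in the drawn bond changes. Each product is a five-membered ring of O6, N1, N3, C8 and C9, with N1 and N3 double-bonded; C8 and C9 are both stereocentres as drawn.

The level and the medium stay the same throughout: B3LYP-D3(BJ)/def2-SVP, in the gas phase; for either member a barrier is the height above the separated molecules; two barriers that lie 1.0 kcal/mol or less apart count as too close to call; each structure is optimised at B3LYP-D3(BJ)/def2-SVP, and the harmonic frequencies are computed on it at the same level; the free energies are for 298.15 K, each molecule taken as an ideal gas at 1 atm; the free energy, unlike the electronic energy, counts that two separate molecules give up free motion to reach one saddle point.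

In electronic energy, the cyanomethyl member has a barrier of 23.3 kcal/mol and the cyclobutyl member one of 21.9 kcal/mol: the cyclobutyl member has the lower barrier, by 1.4 kcal/mol.

The cyanomethyl member comes to a barrier of 35.7 kcal/mol in free energy, the cyclobutyl member to one of 34.0 kcal/mol; the cyclobutyl member's is the lower by 1.7 kcal/mol.

The cyanomethyl member's barrier moves by +12.4 kcal/mol from electronic energy to free energy, the cyclobutyl member's by +12.1 kcal/mol; the gap between the two, counted as the cyclobutyl member's barrier less the cyanomethyl member's, changes from -1.4 kcal/mol to -1.7 kcal/mol, by 0.3 kcal/mol.

Over 214 counted pairs, made of 201 reactions of this class, a barrier's move has a median size of 12.1 kcal/mol, a gap's move one of 0.3 kcal/mol, and eight of ten gaps move by no more than 0.7 kcal/mol; among the 120 pairs with a called gap in electronic energy the order is the same in free energy for 103, the other way round for none and too close to call for 17; this pair is one of those counted.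

With a further pair of the class in view, what the gap is in electronic energy serves as the estimate in free energy, and eight of ten stay within 0.7 kcal/mol of that; against a gap's 0.3 kcal/mol, a barrier's own median move is 12.1 kcal/mol: twice as much or more; how true the harmonic treatment is lies outside these numbers.

This pair's own move of the gap, 0.3 kcal/mol, lies within the 0.7 kcal/mol that covers eight cases of ten; the cyclobutyl member has the lower barrier in electronic energy and in free energy alike: the order holds.

How often such an estimate holds was counted on some computed cases of the class; for further cases it may hold less often.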